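The forecaster had the drawn structures, the list of bonds that change, the method and the medium, and nothing from the calculation itself. The starting material is `C[C@@:7]1([NH2:2])C[C@@H:1]1[CH:6]=O`, a three-membered carbon ring. Ring carbon C7 bears a methyl group and the amino nitrogen N2. The neighbouring ring carbon C1 bears the aldehyde carbon C6. The products are `C[C:7]1=[CH:1]C1` and `[NH2:2][CH:6]=O`. To get there, N2-C6 forms, C1-C6 breaks and C7-N2 breaks, and C7-C1 rises to a double bond inside the small ring. The four reacting atoms N2, C6, C1 and C7 are joined up in a ring of four atoms at the transition state.

From these structures the forecaster reasoned that the lone pair on nitrogen would add to the aldehyde carbon much as an amine adds to an aldehyde. It reasoned that the two old single bonds would unravel in the same motion as the new bond tightens. The forecaster judged the forward direction to be unfavourable in energy, since a saturated three-membered ring would be turned into an unsaturated one. A transition state on such a route should look like the products, with the breaking bonds stretched and the forming bond already short. The forecaster thought that the methyl and amino groups on C7 would steady any positive character arising there, but was probably mistaken about the amino group, which is leaving C7 and giving its lone pair to C6. It also thought that the carbonyl group would take up the nitrogen lone pair readily. In the forecaster's view these two helps would keep the barrier somewhat under the cost of a purely thermal four-centre fragmentation.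

Now to the optimised saddle point, starting with the geometry. The bond from the ring to the aldehyde carbon starts with a C1-C6 distance of 1.48 Å at the reactant end of the path, and the calculation finds a C1-C6 distance of 2.06 Å at the transition state. The forecast of 2.15 Å for C1-C6 was 0.09 Å too long, which counts as a hit. The bond from the ring to nitrogen starts with a C7-N2 distance of 1.44 Å at the reactant end of the path, and the saddle point has a C7-N2 distance of 1.98 Å at the transition state. For this second length, the forecast of 2.00 Å for C7-N2 was 0.02 Å too long, which counts as a hit. The new bond shows an N2-C6 distance of 1.53 Å, against an N2-C6 distance of 1.36 Å at the product end of the path.

How far have the bonds come at that point? A word on definitions: bond orders are Wiberg bond orders in the IAO basis and charges are IAO charges, at B3LYP-D3(BJ)/def2-SVP. For the new bond, N2-C6 has made 69% of its change in bond order at the transition state. For the two old bonds, C1-C6 has made 63% of its change in bond order, and C7-N2 has made 61% of its change in bond order. On average the three forming and breaking bonds stand at 64% of their change in bond order. The ring bond between the two reacting carbons carries a bond order of 1.27 for C7-C1. On the place of the saddle point along the route, the blind forecast that the transition state would be late holds: the saddle point is late.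

What remains is the height of the climb. The convention is this: unless something else is named, an energy here is an electronic energy at M06-2X/def2-TZVP on geometries from B3LYP-D3(BJ)/def2-SVP in the gas phase, and a barrier is counted from the minimum at the reactant end of the path. The products lie at a reaction energy in electronic energy between the minima at the two ends of the path at M06-2X/def2-TZVP//B3LYP-D3(BJ)/def2-SVP in the gas phase that comes to 29.0 kcal/mol. The saddle point stands at a barrier of 77.4 kcal/mol in electronic energy above the minimum at the reactant end of the path at M06-2X/def2-TZVP//B3LYP-D3(BJ)/def2-SVP in the gas phase. The blind forecast of 47.0 kcal/mol for the barrier in electronic energy above the minimum at the reactant end of the path at M06-2X/def2-TZVP//B3LYP-D3(BJ)/def2-SVP in the gas phase was 30.4 kcal/mol too low.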